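`O=[N+]([O-])c1cccc(/[CH:5]=[CH:9]/[CH2:3][O:2][CH:8]=[CH2:4])c1`

Find two bonds in this reaction, C4-C5 and O2-C3: `O=[N+]([O-])c1cccc(/[CH:5]=[CH:9]/[CH2:3][O:2][CH:8]=[CH2:4])c1>>O=[N+]([O-])c1cccc([C@H:5]([CH2:4][CH:8]=[O:2])[CH:9]=[CH2:3])c1`. C4-C5 forms and O2-C3 breaks. The drawing asks for more: C8-O2 rises to a double bond, C3-C9 rises to a double bond, C4-C8 drops to a single bond and C9-C5 drops to a single bond. Trace these atoms and you go round a ring: C4, C5, C9, C3, O2, C8, and back to C4. At the transition state the six reacting atoms form that ring, in the shape called a boat. The step drawn here, read from left to right, is a Claisen-type [3,3]-sigmatropic rearrangement of an allyl vinyl or allyl aryl ether, sulfide or amine.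

So how high is the barrier? Is it one number at all? And which number do you quote, once you can change the kind of energy or the method?

First, one convention: what follows is electronic energy at ωB97M-V/def2-TZVP on geometries from B3LYP-D3(BJ)/def2-SVP in the gas phase, with each barrier counted from the reactant at its lowest located minimum, wherever nothing else is named. For this saddle point the calculation gives a 38.6 kcal/mol barrier at ωB97M-V/def2-TZVP//B3LYP-D3(BJ)/def2-SVP in the gas phase, in electronic energy, above the reactant at its lowest located minimum. Now walk through the kinds of energy. With zero-point energy you reach a 36.9 kcal/mol barrier at ωB97M-V/def2-TZVP//B3LYP-D3(BJ)/def2-SVP in the gas phase, in electronic energy with zero-point energy, above the reactant at its lowest located minimum. What is the enthalpy of activation? It is the heat taken up at constant pressure in going from the reactant to the transition state. For this step you read a 36.6 kcal/mol barrier at ωB97M-V/def2-TZVP//B3LYP-D3(BJ)/def2-SVP in the gas phase, in enthalpy, above the reactant at its lowest located minimum. What about free energy? Here the computed step has a 37.9 kcal/mol barrier at ωB97M-V/def2-TZVP//B3LYP-D3(BJ)/def2-SVP in the gas phase, in free energy (harmonic, 1 atm), above the reactant at its lowest located minimum. And if you treat the low modes after Grimme? Then you have a 37.5 kcal/mol barrier at ωB97M-V/def2-TZVP//B3LYP-D3(BJ)/def2-SVP in the gas phase, in free energy (low modes after Grimme, 1 atm), above the reactant at its lowest located minimum. And the standard state? You find a 37.9 kcal/mol barrier at ωB97M-V/def2-TZVP//B3LYP-D3(BJ)/def2-SVP in the gas phase, in free energy (harmonic, 1 M), above the reactant at its lowest located minimum and, for the low modes after Grimme, a 37.5 kcal/mol barrier at ωB97M-V/def2-TZVP//B3LYP-D3(BJ)/def2-SVP in the gas phase, in free energy (low modes after Grimme, 1 M), above the reactant at its lowest located minimum.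

Now hold the geometries still and change the method. With the saddle point and the minima on both sides kept as optimised at B3LYP-D3(BJ)/def2-SVP, the barrier in electronic energy above the reactant at its lowest located minimum in the gas phase comes to 32.3 kcal/mol at B3LYP-D3(BJ)/def2-SVP, 39.3 kcal/mol at M06-2X/6-311+G(d,p), 40.7 kcal/mol at M06-2X/6-31G(d), 37.0 kcal/mol at ωB97X-D/6-311+G(d,p) and 38.6 kcal/mol at ωB97M-V/def2-TZVP. How does each method stand against the level that made the geometries? Take them one at a time. With B3LYP-D3(BJ)/def2-SVP as the reference, M06-2X/6-311+G(d,p)//B3LYP-D3(BJ)/def2-SVP gives a barrier, counted from the reactant at its lowest located minimum, that is 7.0 kcal/mol higher, in electronic energy in the gas phase. Next, with B3LYP-D3(BJ)/def2-SVP as the reference, M06-2X/6-31G(d)//B3LYP-D3(BJ)/def2-SVP gives a barrier, counted from the reactant at its lowest located minimum, that is 8.4 kcal/mol higher, in electronic energy in the gas phase. Then, with B3LYP-D3(BJ)/def2-SVP as the reference, ωB97X-D/6-311+G(d,p)//B3LYP-D3(BJ)/def2-SVP gives a barrier, counted from the reactant at its lowest located minimum, that is 4.7 kcal/mol higher, in electronic energy in the gas phase.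

Where does the step lead? The calculation reports a reaction energy of -11.1 kcal/mol at B3LYP-D3(BJ)/def2-SVP in the gas phase, in electronic energy, between the minima at the two ends of the path. It also reports a reaction energy of -13.1 kcal/mol at ωB97M-V/def2-TZVP//B3LYP-D3(BJ)/def2-SVP in the gas phase, in electronic energy, between the minima at the two ends of the path.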